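The bonds to make and break stand in the drawn reaction `Cc1ccc(/[CH:1]=[CH:8]\[CH2:7][B:9](C)C)cc1>>Cc1ccc([C@@H:1]([B:9](C)C)[CH:8]=[CH2:7])cc1`: B9-C1 forms and B9-C7 breaks. The step drawn here, read from left to right, is a 1,3-borotropic shift of an allylboron compound.

The reactant `C[B:9](C)[CH2:7]/[CH:8]=[CH:1]\c1ccc(C)cc1` is a neutral boron compound. Its boron atom, B9, has three carbon neighbours: two methyl groups and the methylene carbon C7. C7 carries two hydrogens and is joined to C8 by a single bond. C8 carries one hydrogen and is joined to C1 by a double bond. C1 carries one hydrogen and a benzene ring, and that ring has a methyl group opposite its point of attachment. As drawn, the double bond is cis: C7 and the benzene ring stand on the same side of it.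

The three carbons C7, C8 and C1 form an open chain, and B9 is attached to one end of it. In this step, boron exchanges that end for the other: it gives up C7 and takes up C1. In the same step, C7-C8 rises to a double bond and C8-C1 drops to a single bond. The two methyl groups on B9 and the benzene ring with its methyl group keep all their bonds, and the chain keeps its three carbons.

The product `[CH2:7]=[CH:8][C@H:1]([B:9](C)C)c1ccc(C)cc1` has the new B9-C1 bond and a new double bond at the end of the chain. C1 now bears boron, hydrogen, the benzene ring and C8, which makes it a stereocentre, drawn as one mirror form. C7 is now a methylene end with no bond to boron.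

Barriers from the reactant at its lowest located minimum, in electronic energy, in the gas phase, on geometries optimised at B3LYP-D3(BJ)/def2-SVP. Between B3LYP/def2-SVP and B3LYP-D3(BJ)/def2-SVP this step's barrier moves by -2.0 kcal/mol: from 18.8 kcal/mol to 16.8 kcal/mol. Among the 49 steps of its class computed alike the median move is -2.5 kcal/mol; between -3.0 kcal/mol and -1.6 kcal/mol lie eight of ten: this step lies inside that span. In eight of ten or more of these steps the class's median, added to the barrier at B3LYP/def2-SVP, gave the barrier at B3LYP-D3(BJ)/def2-SVP to within 0.9 kcal/mol: on a next step of the class computed alike allow for that much. On this step itself 18.8 kcal/mol with the median added gives 16.3 kcal/mol, 0.5 kcal/mol from the 16.8 kcal/mol at B3LYP-D3(BJ)/def2-SVP: within that allowance; taken as it is, the barrier at B3LYP/def2-SVP misses that at B3LYP-D3(BJ)/def2-SVP by 2.0 kcal/mol; this step is one of the 49 steps counted.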